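Read from the left, `C[C@@H:3]([CH3:7])[O:2][C:6](C(F)(F)F)=[O:5]>>C[CH:3]=[CH2:7].FC(F)(F)[C:6](=[O:2])[OH:5]` places the ester oxygen O2 on C3, which also carries C7, one hydrogen and an unlabelled methyl group, while the carbonyl carbon C6 bears the trifluoromethyl group. The step drawn here, read from left to right, is an ester pyrolysis (syn elimination of an acid from a carboxylic or carbonic ester). The molecule on the left, `C[CH:3]([CH3:7])[O:2][C:6](=[O:5])C(F)(F)F`, is isopropyl trifluoroacetate. Its C7 is a methyl carbon, and H7 is one of the three hydrogens on that carbon. C6 is joined to O5 by a double bond and to O2 by a single bond. Two molecules stand on the right: propene, `[CH2:7]=[CH:3]C`, and trifluoroacetic acid, `[O:2]=[C:6]([OH:5])C(F)(F)F`. H7 passes from C7 to O5: the C7-H7 bond breaks and the new H7-O5 bond forms. The C3-O2 bond breaks in the same step, and O2 stays on C6. The six atoms H7, C7, C3, O2, C6 and O5 form a ring at the transition state. C7-C3 rises to a double bond, with C7 as the methylene end of propene and C3 as the carbon bearing the methyl group. O2-C6 rises to a double bond, and C6-O5 drops to a single bond. In the acid, O2 is the carbonyl oxygen and O5 is the hydroxyl oxygen carrying the former H7. The comparison is of electronic energies in the gas phase; each reaction energy is taken between the separate, relaxed molecules of the two sides; one set of geometries, optimised at B3LYP-D3(BJ)/def2-SVP, serves both levels. From B3LYP-D3(BJ)/def2-SVP to B3LYP-D3(BJ)/def2-TZVP this step's reaction energy goes from 24.7 kcal/mol to 20.4 kcal/mol: the reaction energy shifts by -4.3 kcal/mol. Within the class, over 220 counted steps, the same change of level shifts the reaction energy by -5.3 kcal/mol in the median, by -6.3 kcal/mol to -4.7 kcal/mol in eight of ten; among those counted, this step lies over that span. With a further step of this class in hand, take 5.3 kcal/mol off its reaction energy at B3LYP-D3(BJ)/def2-SVP to estimate the one at B3LYP-D3(BJ)/def2-TZVP, give or take 1.0 kcal/mol, as far as that span reaches from the median; what the margin covers is the shift's spread among the counted steps, not the error of either level. This step by the rule: 24.7 kcal/mol less 5.3 kcal/mol comes to 19.4 kcal/mol, against 20.4 kcal/mol at B3LYP-D3(BJ)/def2-TZVP; the difference, 1.0 kcal/mol, is inside the margin; since the margin is the span's longer side, a step beyond the end nearer the median can still lie inside it.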